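`C[CH:9](C)[C:1](O)(C#N)[OH:5]>>N#C[C:1](O)=[O:5].C[CH2:9]C` Which atom's charge changes most on the way to the transition state: the hydrogen of the hydroxyl group that is given up, its oxygen, the carbon that bears both hydroxyl groups, or the central carbon of the isopropyl group? As drawn, the reactant `C[CH:9](C)[C:1](O)(C#N)[OH:5]` is a geminal diol whose central carbon also holds a cyano group and an isopropyl group; the products are the acid `N#C[C:1](O)=[O:5]` and propane `C[CH2:9]C`. C9-H5 forms, while H5-O5 and C9-C1 break. In the calculation, the product end of the path is one complex in which the product molecules lie side by side.

Atom by atom, the IAO charge, at B3LYP-D3(BJ)/def2-SVP, in e at the reactant end of the path, then at the transition state, then at the product end: H5 0.35, 0.36, 0.12; O5 -0.52, -0.60, -0.39; C1 0.40, 0.47, 0.51; C9 -0.09, -0.25, -0.22. C9 is the central carbon of the isopropyl group, joined in the drawing to two methyl groups and to the diol carbon, and on the way to the transition state C9 has become more negative by 0.16 e: the largest such shift among the named atoms. Summed without regard to sign, the charge on the named atoms is larger at the transition state than at either end of the path.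

The Wiberg bond orders (IAO basis, at B3LYP-D3(BJ)/def2-SVP) of the bonds that change, again at the reactant end of the path, the transition state and the product end: C9-H5 0.00, 0.30, 0.95; H5-O5 0.86, 0.28, 0.00; C9-C1 0.94, 0.40, 0.00; C1-O5 0.95, 1.18, 1.79. H5-O5 is the bond within one hydroxyl group of the diol, and C9-H5 joins that hydrogen to the isopropyl carbon across a ring of four reacting atoms; among the bonds that form or break the one furthest along at the transition state is H5-O5, which breaks, at 68% of its change in bond order; the one least far along is C9-H5, which forms, at 32%. The synchronicity at the transition state is 0.81: it is counted only over the bonds that form or break (C9-H5, H5-O5 and C9-C1), not over those that only change their order, and 1 would mean that all of them have gone through the same share of their change in bond order. Added up over the changing bonds that end at one atom, the Wiberg orders at the reactant end of the path, at the transition state and at the product end come to: C9 (C9-H5 and C9-C1): 0.94, 0.70, 0.95, lowest at the transition state. For the transfer of H5 from the hydroxyl oxygen to the isopropyl carbon, the computed path has an 83.8 kcal/mol barrier in electronic energy above the minimum at the reactant end of the path at ωB97M-V/def2-TZVP//B3LYP-D3(BJ)/def2-SVP in the gas phase.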